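I begin with what both reactions share. Each starts from a four-membered ring made of one oxygen and three carbons, with one carbon-carbon double bond in it and a trifluoromethyl group on the alkene carbon that is joined to the oxygen. I write out the acetoxy reaction: `CC(=O)O[C@@H:9]1[CH:1]=[C:6](C(F)(F)F)[O:3]1>>CC(=O)O/[CH:9]=[CH:1]/[C:6](C(F)(F)F)=[O:3]`. I write out the trimethylsilyl reaction beside it: `C[Si](C)(C)[C@H:9]1[CH:1]=[C:6](C(F)(F)F)[O:3]1>>C[Si](C)(C)/[CH:9]=[CH:1]/[C:6](C(F)(F)F)=[O:3]`.

I read the labels. C9 is the ring carbon with the varied group, bonded to O3 and C1. C6 holds the trifluoromethyl group, bonded to O3 and double-bonded to C1. Now the drawn change, which is common to both. O3-C9 breaks, and the ring opens to a chain. O3-C6 rises to a double bond. C1-C9 rises to a double bond. C6-C1 drops to a single bond.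

One thing differs: the group on C9. In one member that group is attached through an oxygen atom, in the other through a silicon atom. It sits directly on C9, an atom that loses a bond.

That gives me three questions. How high is the barrier in each member? How far has the breaking bond come at each transition state? Where does each reaction end?

I need energies now. What follows is electronic energy at ωB97M-V/def2-TZVP on geometries from B3LYP-D3(BJ)/def2-SVP in the gas phase wherever nothing else is named, with each barrier counted from the reactant at its lowest located minimum. I take the barrier question. From the trimethylsilyl member to the acetoxy member the barrier in electronic energy above the reactant at its lowest located minimum at ωB97M-V/def2-TZVP//B3LYP-D3(BJ)/def2-SVP in the gas phase goes down by 10.9 kcal/mol, from 28.3 kcal/mol to 17.4 kcal/mol.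

Next I look inside the two transition states. Bond orders are Wiberg bond orders in the IAO basis, at B3LYP-D3(BJ)/def2-SVP. I stay with O3-C9, the one bond that breaks as drawn and the one attached to the carbon with the group. How far has it gone in each member? The share of its change in bond order that O3-C9 has made at the transition state of the trimethylsilyl member, 47%, and that at the transition state of the acetoxy member, 51%, are about the same. Where does each saddle point stand along its path? The transition state is central in both members.

Now I go to the end of each step, the open chains. The reaction energy in electronic energy between the separate, relaxed molecules of the two sides at ωB97M-V/def2-TZVP//B3LYP-D3(BJ)/def2-SVP in the gas phase for the trimethylsilyl member, -25.1 kcal/mol, and that for the acetoxy member, -25.1 kcal/mol, are about the same.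

One check remains, on the barriers from the geometry calculation itself. The barrier in electronic energy above the reactant at its lowest located minimum at B3LYP-D3(BJ)/def2-SVP in the gas phase for the acetoxy member, 14.4 kcal/mol, is lower than that for the trimethylsilyl member, 25.5 kcal/mol.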